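How high is the barrier of this step? Start with the drawing, and the answer will come further on, once you have the atoms in hand.

`[Cu:5]<-1([B:3]2OCCO2)(<-[CH:4](CC(/C=C2\[C@H](C(=C)C)CCC2=O)(C)C)=[CH2:2]1)<-[P:1](C(C)C)(C(C)C)C(C)C>>[Cu:5](<-[P:1](C(C)C)(C(C)C)C(C)C)[C@H:4](CC(C)(/C=C1/C(CC[C@H]1C(=C)C)=O)C)[CH2:2][B:3]1OCCO1`

What sits on the metal? The ligands of Cu5 at the start include triisopropylphosphine and a boryl group. Arrows mark atoms through which ligands lend electrons to the metal, and arrows from neighbouring carbons stand for one side-on hold. You find the alkene carbons C2 and C4 on Cu5, with C2 as the methylene end of the alkene and C4 carrying a chain that ends in a cyclopentanone with an isopropenyl group. B3 sits in a ring made with ethylene glycol. And what moves? What happens here is the shift of a boryl group from copper to the end carbon of a bound alkene. As the drawing has it, C2-B3 forms while Cu5-B3 and Cu5-C2 break. In the end structure, Cu5 holds P1 and C4 alone, and B3 hangs on C2. The origin of the coordinates and energies is OrbMol v2, a neural network potential; OrbMol v2 was fitted to ωB97M-V/def2-TZVPD, and a small network taught at this level on like steps corrected geometries and energies alike. The drawing fixed the direction of addition, the calculation did not choose it, and the direction that puts Cu5 on C2 is not part of this account. No other reactive group of the molecule was tried. All three points were treated with paired spins, as a singlet.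

The forecaster had the structures, the type of step, the method and a remark on the start, but no number. The forecaster read the terminal alkene as held side-on on copper through C2 and C4, with the boryl group B3 beside it in a triangular arrangement. It reasoned that the empty orbital on B3 was well placed to accept electron density from C2, leaving Cu5 on the more substituted C4. It judged the migration easy, as the copper-boron bond was electron-rich and the small diol ring hindered the boron only lightly. It expected the triisopropylphosphine to stay on copper and settle into a linear arrangement with the new alkyl group, while the distant enone remained largely a spectator. It reasoned that a start already holding the alkene added no cost of attachment, and it expected a low barrier. It judged the step strongly downhill, trading a weak side-on contact and a copper-boron bond for strong carbon-boron and copper-carbon bonds. It expected a fairly early saddle point, with the copper-boron bond only modestly stretched.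

Now leave the forecast and turn to the calculation. How high is the barrier, then? The scale is gas-phase electronic energy, from the starting form. The path passes through a saddle point 14.8 kcal/mol above the start. The barrier comes from a single starting conformer. The forecast of 10.0 kcal/mol for the barrier turned out 4.8 kcal/mol too low.

And where does the step end? Counted from the start, the final form is 19.3 kcal/mol lower. For end minus start the guess was -25.0 kcal/mol, 5.7 kcal/mol too low. The profile also holds 34.1 kcal/mol for the reverse step.

What happens to the lengths at the metal? Cu5-B3 goes from 2.04 Å in the reactant form to 2.08 Å at the saddle point. For Cu5-B3 at the transition state the forecast came to 2.17 Å, 0.09 Å too long. At the transition state Cu5-C2 reads 2.00 Å; it is 2.05 Å in the reactant form and 2.85 Å in the product form. At the saddle point Cu5-C4 comes to 1.99 Å; it is 2.12 Å in the reactant form and 1.96 Å in the product form. Cu5-P1 is 2.26 Å in the reactant form, 2.17 Å in the transition structure and 2.23 Å in the product form. And at the carbons? C4-C2 is 1.38 Å in the reactant form, 1.48 Å in the transition structure and 1.56 Å in the product form. C2-B3 is 1.56 Å in the product form. The saddle-point length of C2-B3 is left out, as the method fixes it less well.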